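Before any number is quoted, what do the drawn structures say? The three-atom partner `[N-:8]=[N+:1]=[O:4]` is a chain N8, N1, O4, with the formal negative charge on N8 and the formal positive charge on N1. The alkene `COC(=O)[C:3](CO)=[CH2:7]` has an unsubstituted methylene end, C7. Its other alkene carbon, C3, carries both a methyl ester group and a hydroxymethyl group. In the product `COC(=O)[C@@:3]1(CO)[N:8]=[N:1][O:4][CH2:7]1` the two chain ends have each found a carbon: O4-C7 forms and N8-C3 forms, and C7-C3 and N1-O4 each drop to a single bond. The reacting atoms make a ring of five at the saddle point, N1 sitting between N8 and O4.

So the step is clear. How high is its barrier? That question cannot be answered until it is said in what kind of energy, with which method, and counted from where. For what comes next, the level is ωB97M-V/def2-TZVP//B3LYP-D3(BJ)/def2-SVP in the gas phase and the energies are given in electronic energy, unless something else is named; a barrier is counted from the separated molecules. On these terms the climb to the saddle point is a barrier in electronic energy above the separated molecules at ωB97M-V/def2-TZVP//B3LYP-D3(BJ)/def2-SVP in the gas phase that comes to 27.8 kcal/mol.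

Is that the only correct figure for this saddle point? From which starting point can the count also be taken? With the complex as zero, the same saddle point stands at a barrier in electronic energy above the complex of the two partners at ωB97M-V/def2-TZVP//B3LYP-D3(BJ)/def2-SVP in the gas phase that comes to 30.7 kcal/mol. How far apart do the two zeros lie with the method that produced the geometries? There, counted from the complex of the two partners the barrier in electronic energy at B3LYP-D3(BJ)/def2-SVP in the gas phase is 4.4 kcal/mol higher than counted from the separated molecules. The depth of the complex is no sharp number here: in a double-zeta basis close partners borrow each other's basis functions, and that lowers both the complex and the transition state by a few kcal/mol against the separated molecules.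

What remains to be asked is what other methods make of the same geometries. Side by side, the barrier in electronic energy above the separated molecules in the gas phase, always with the saddle point and the minima on both sides as optimised at B3LYP-D3(BJ)/def2-SVP, comes to 23.1 kcal/mol at B3LYP-D3(BJ)/def2-SVP, 23.3 kcal/mol at PBE0-D3(BJ)/def2-SVP, 31.2 kcal/mol at ωB97X-D/def2-TZVP and 27.8 kcal/mol at ωB97M-V/def2-TZVP. How does each stand against the geometry's own method? For one of them, set against B3LYP-D3(BJ)/def2-SVP, PBE0-D3(BJ)/def2-SVP//B3LYP-D3(BJ)/def2-SVP moves the barrier, counted from the separated molecules, by 0.2 kcal/mol, which counts as about the same, both in electronic energy in the gas phase. For another, set against B3LYP-D3(BJ)/def2-SVP, ωB97X-D/def2-TZVP//B3LYP-D3(BJ)/def2-SVP raises the barrier, counted from the separated molecules, by 8.0 kcal/mol, both in electronic energy in the gas phase.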